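The groups next to the reacting atoms can be read straight off the drawing: `COC(=O)[C:6]([C:8](C[Si](C)(C)C)=[CH2:1])=[N+:5]=[N-:4]>>COC(=O)[C:6]1=[C:8](C[Si](C)(C)C)[CH2:1][N:4]=[N:5]1`. As drawn, from left to right, this step is a 1,5-electrocyclisation of a vinyldiazo compound to a 3H-pyrazole. On the left, C6 carries the diazo nitrogens and a methyl ester, and it is bonded to C8. C8 carries a trimethylsilylmethyl group, with the silicon one carbon away, and is double-bonded to C1, a methylene end with two hydrogens. The diazo unit runs from C6 through N5 to N4, with the formal plus charge on N5 and the formal minus charge on the terminal N4. On the right stands a neutral ring of five atoms with two neighbouring nitrogens in it. The new bond is C1-N4, joining the methylene end to the terminal nitrogen. C1-C8 drops to a single bond, and C1 is now a ring methylene between C8 and N4. C8-C6 rises to a double bond inside the ring, with the ester and the trimethylsilylmethyl group on its two carbons. N5 now has a single bond to C6 in place of the double bond of the diazo unit, and neither nitrogen bears a formal charge. Both levels are run on one set of geometries, from B3LYP-D3(BJ)/def2-SVP; by reaction energy is meant the difference between the reactant and the product, each at its lowest located minimum; the comparison is of electronic energies in the gas phase. For this step the calculation gives a reaction energy of -7.7 kcal/mol at B3LYP/def2-SVP and of -6.9 kcal/mol at B3LYP-D3(BJ)/def2-SVP: the reaction energy shifts by +0.8 kcal/mol. For this class (97 counted steps), the shift has a median of +0.4 kcal/mol, eight of ten from 0.0 kcal/mol to +0.7 kcal/mol; among those counted, this step lies over that span. For a further step in this class, the estimate of the reaction energy at B3LYP-D3(BJ)/def2-SVP is the value at B3LYP/def2-SVP plus 0.4 kcal/mol; the margin is 0.4 kcal/mol (how far the span above reaches from its median); that margin is on the change of level alone. For this step the rule yields -7.7 kcal/mol plus 0.4 kcal/mol, that is -7.3 kcal/mol, where B3LYP-D3(BJ)/def2-SVP gives -6.9 kcal/mol; 0.4 kcal/mol apart, inside the margin; since the margin is the span's longer side, a step beyond the end nearer the median can still lie inside it.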